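The step starts from a four-membered ring with a hydroxyl group and a methyl group on neighbouring carbons: `C[C@H]1O[CH2:9][C@H:8]1[OH:3]>>C[C@@H](O[CH3:9])[CH:8]=[O:3]`. In this step, as in every member of its class, a carbon-hydrogen bond forms, a carbon-carbon bond breaks, a hydrogen-oxygen bond breaks and a carbon-oxygen single bond becomes a double bond; the members are steps that start from one molecule, all from two public data sets and recomputed here. In the steps of one class the same bonds change and the same ones share an atom; the members have at most 10 non-hydrogen atoms. The reactant is an oxetane whose ring runs through the ring oxygen, C9, C8 and the carbon that bears the methyl group. C8 carries the hydroxyl group, made up of O3 and H3, and one hydrogen of its own; its neighbours in the ring are C9 and the methyl-bearing carbon. C9 is a methylene group, bonded to C8 and to the ring oxygen. Counted along the ring bond, O3 stands two bonds from C9, and H3 stands three bonds from C9. The bond C9-H3 forms while O3-H3 breaks, and the hydrogen of the hydroxyl group ends up on carbon. C9-C8 breaks, and the ring opens. C8-O3 rises to a double bond. At the saddle point the reacting atoms C8, O3, H3 and C9 form a ring of four atoms. The product is an open chain: C8 is now an aldehyde carbon with O3 as its carbonyl oxygen, and C9 is now a methyl group on the former ring oxygen, a methyl ether beside the aldehyde. Measured from the minimum at the reactant end of the path, the two barriers share one level, B3LYP-D3(BJ)/def2-SVP in the gas phase, which also gave geometries and harmonic frequencies; in this class one molecule passes through the saddle point. The zero-point energy is the vibrational energy left at absolute zero; the saddle point's share less the starting point's is added to the electronic barrier. For this step the calculation gives 79.4 kcal/mol in electronic energy and 74.9 kcal/mol with zero-point energy: its correction is -4.5 kcal/mol. Four in five of 191 counted steps of the class show a correction from -5.7 kcal/mol to -3.9 kcal/mol, median -4.9 kcal/mol; this step's correction lies inside that range. The rule to carry over: electronic barrier less 4.9 kcal/mol gives the barrier with zero-point energy, within 1.0 kcal/mol for at least four in five counted steps. Here: 79.4 kcal/mol less 4.9 kcal/mol leaves 74.5 kcal/mol, against 74.9 kcal/mol computed: 0.4 kcal/mol apart, inside the margin.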